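Both sides of this step hold the same atoms in the same bonds, with the same sulfur-bearing ring, the same dimethylphenyl arm and the same hydroxyl on the aryl group: `Cc1ccc(C)c(/C=C2\SC(=O)N(CC[C:1](=[O:5])[NH:6][c:2]3c(O)ccc[cH:3]3)C2=O)c1`. Your question was how much energy it takes to turn this amide. The moving part is C1-N6, which joins the carbonyl carbon to the nitrogen carrying H6 and the aryl carbon C2. The step is a rotation about the bond from carbon to nitrogen of an N-aryl amide. The two methylene groups of the chain hang from C1 at one end, and the aryl ring hangs from N6 at the other. Both energies and geometries were computed with OrbMol v2, a neural network potential.

The forecaster had the structures, the kind of step and a remark on the starting form, and no number. It read the start as the usual trans anilide, with the ortho hydroxyl donating a hydrogen bond to O5 and closing a ring that helped hold the amide flat and conjugated. Turning the bond, it reasoned, pushed the aryl group toward the chain methylene on C1, paid the ordinary cis penalty, lost that hydrogen bond and forced the ring out of the amide plane, while a weaker partner for the hydroxyl, perhaps a ring carbonyl, promised only partial recovery. It therefore placed the end well above the start. At the saddle it pictured the nitrogen lone pair leaving the carbonyl and N6 going pyramidal, with the aryl group's competing claim on that lone pair taking the barrier a little below those of alkyl amides. The lost hydrogen bond added to that figure, a contact between the hydroxyl and the exposed lone pair gave some back, and it settled somewhat above the anilide range. For the axis it foresaw a stretch to almost a single bond.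

Take the geometry first, and sketch it as you go, with O5 at the head of the page and N6 carrying its groups round beneath it. At the outset C2 stands on the side of O5, and at the finish H6 does. At the top the dihedral angle O5-C1-N6-H6 comes to 66°; it is about 170° at the outset and about 15° at the finish. The torsion O5-C1-N6-C2 passes from about 10° at the outset to -66° at the top and to about 165° at the finish. At the top both groups on N6 lean toward O5, one on each face of the carbonyl plane. C1-N6 reads 1.44 Å at the top, against 1.36 Å at the outset and 1.37 Å at the finish. On the axis at the transition state the forecaster offered 1.43 Å, which is 0.01 Å too short. At the top the total of the bond angles around N6 comes to about 340°; it is 357° at the outset and 354° at the finish. C1-O5 goes from 1.22 Å through 1.20 Å at the top to 1.22 Å. Keep an eye on the ring end of your sketch. N6-C2 turns as well on the way. The departure from flat about N6-C2 runs from about 25° through about 30° at the top to about 70°.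

Now for the cost you asked about. The zero is the starting form, in gas-phase electronic energy, unless said otherwise. The calculation puts a 16.5 kcal/mol barrier in electronic energy on this turn. A single starting conformer stands behind the barrier. For the barrier in electronic energy the guess stood at 18.0 kcal/mol, 1.5 kcal/mol too high. Past the top, the path runs down to the second minimum. The second minimum sits 4.0 kcal/mol above the first in electronic energy. The guess for end minus start in electronic energy, 6.0 kcal/mol, turned out 2.0 kcal/mol too high. From there the molecule faces a barrier of 12.5 kcal/mol in electronic energy for the way back. Write down 16.1 kcal/mol as the free energy of activation at 298 K and one atmosphere (Grimme's treatment of low modes) for the forward turn. In free energy at 298 K, end minus start is 4.4 kcal/mol. Just one of the two paths over the top was computed. Keep the pedigree of these figures beside your notes. OrbMol v2 was fitted to ωB97M-V/def2-TZVPD.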